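Read the drawn structures, and ask what they fix: `[C@H]1([C@H]([C@@H](O)[C@@H](O1)n1c2c(c([C:1]#[CH:6])c1)c(ccn2)N)O)CO.c1(ccc(F)cc1)C[N:4]=[N+:2]=[N-:9]>>OC[C@@H]1[C@@H](O)[C@H]([C@@H](O1)n1c2nccc(c2c(c1)-[c:1]1[cH:6][n:4](Cc2ccc(cc2)F)[n:2][n:9]1)N)O`. On the left, C1 and C6 share a triple bond. C6 carries the terminal hydrogen, and C1 is attached to the fused ring system. The azide chain runs N4, N2, N9, with the methylene of the fluorobenzyl group on N4. On the right, the product carries a five-membered ring with three adjacent nitrogens. C6-N4 is a new bond, and so is C1-N9. Read left to right, the step is a cycloaddition of an azide to a terminal alkyne that gives the 1,4-triazole.

What do the drawings leave open? How high does the barrier lie, and how far apart do the atoms of each new bond stand at the saddle point?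

The forecaster was shown the drawings, the bonds that change, the method and what was asked, but no number. It reasoned that the main cost would be bending the azide and the alkyne out of linearity. The forecaster thought that early bonding would repay this only in part. The forecaster judged that the alkyne would have no strong activation. The forecaster argued that the neighbouring ring and its amino group would give only modest conjugative help. The forecaster assumed that the methylene spacer would insulate the azide from the fluorinated ring. The forecaster reasoned that dispersion between two fairly large partners should lower the apparent barrier compared with small model systems.

For the new bonds, the forecaster expected approach at C1 to be hindered by the fused ring and its nearby amino group. The forecaster pictured the open carbon C6 under attack by the more nucleophilic nitrogen N4. That attack should place developing negative charge on C1, where the ring could stabilise it. C6-N4 should therefore be the more advanced bond, and C1-N9 should be the longer one.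

Before any energy can be weighed, its terms must be known. Barriers are counted from the isolated molecules, as gas-phase electronic energy. Structures and energies were taken from the neural network potential OrbMol v2. The potential mimics ωB97M-V/def2-TZVPD. A small network taught on like steps at the potential's target DFT level corrected geometries and energies alike.

What separates the two sides of the drawing? The step as drawn has an energy of reaction of -77.1 kcal/mol between the separate, relaxed molecules of the two sides. That figure says nothing about the height of the climb, so how high is it? The calculation arrives at an activation barrier of 20.7 kcal/mol. The blind forecast of 20.0 kcal/mol for the barrier came out 0.7 kcal/mol too low. One starting conformer underlies the barrier.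

Now the bonds, and a definition is needed for them. GFN2-xTB provided charges and Wiberg bond orders. What has become of the triple bond at the saddle point? The alkyne carbons show a C6-C1 bond order of 2.52 at the saddle point. And the azide chain? There the optimised structure shows an N4-N2 bond order of 1.46 and an N2-N9 bond order of 2.08. Between the atoms of the new bonds stand a C6-N4 bond order of 0.27 and a C1-N9 bond order of 0.24.

Distances remain to be asked about, and a yardstick helps. The product has C6-N4 measuring 1.35 Å at the path's end and C1-N9 measuring 1.36 Å at the product end of the path. The saddle point has C6-N4 at 2.10 Å. The forecast of 2.05 Å for C6-N4 lay 0.05 Å too short. The other new bond shows C1-N9 measuring 2.21 Å at the saddle. The guess of 2.25 Å for C1-N9 came out 0.04 Å too long. A hydrogen bond that is not drawn joins a hydrogen on nitrogen to N9 at the end.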